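Start at the reactant end and trust only what is drawn: `c1ccc([Se:3]c2ccccn2)nc1.FC(F)(F)[C:7](=[O:5])[O:2][OH:8]>>c1ccc([Se:3](c2ccccn2)=[O:8])nc1.FC(F)(F)[C:7]([OH:5])=[O:2]`. On the left stand two molecules. The selenide `c1ccc([Se]c2ccccn2)nc1` carries two six-membered rings, each with one ring nitrogen. The peracid `O=C(OO)C(F)(F)F` carries a trifluoromethyl group.

Now the labels. Se3 is the selenium atom, joined to two ring carbons, and it holds no oxygen yet. C7 bears the trifluoromethyl group, the doubly bonded O5 and the singly bonded O2. O2 is joined to O8, and O8 holds H8. The step drawn here, read from left to right, is an oxidation of a selenide to the selenoxide by a peracid.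

Compare the two sides atom by atom. On the right O8 sits on Se3, the former H8 sits on O5, and O2 has become the doubly bonded oxygen on C7. Se3-O8 forms, H8-O5 forms, O8-H8 breaks and O8-O2 breaks. C7-O5 drops to a single bond and O2-C7 rises to a double bond. So O8 passes from O2 to Se3, and H8 passes from O8 to O5. The drawing leaves open when each of these changes happens, and at what cost.

To weigh that, energies are given in electronic energy at B3LYP-D3(BJ)/def2-SVP in the gas phase and a barrier is counted from the complex of the two partners, unless something else is named. Bond changes get weighed too, and by bond order is meant the Wiberg bond order in the IAO basis.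

Where on the way does the transition state lie? The transition state is reached at 15% of the stretch of the path in which the bonds change. How high is it? In the calculation the climb comes out as a 10.8 kcal/mol barrier at B3LYP-D3(BJ)/def2-SVP in the gas phase, in electronic energy, above the complex of the two partners. Beside it stands a 15.3 kcal/mol barrier at ωB97M-V/def2-TZVP//B3LYP-D3(BJ)/def2-SVP in the gas phase, in electronic energy, above the complex of the two partners.

How far have the bonds come at that saddle point? The four forming and breaking bonds have made 15% of their change in bond order at the transition state, on average: by that measure (under 40% early, over 60% late) it is early; where it lies on the way, in per cent of the stretch, is another measure. Which has moved further there, O8-O2 or O8-H8? O8-O2 is further along than O8-H8 at the transition state. And of Se3-O8 and O8-H8? At the transition state, O8-H8 is less advanced than Se3-O8.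

What holds O8 to O2 and to Se3 further along? The point at 24% of the stretch of the path in which the bonds change has an electronic energy at B3LYP-D3(BJ)/def2-SVP in the gas phase of 10.1 kcal/mol above the complex of the two partners, with 2.36 Å for Se3-O8 (bond order 0.42), 1.86 Å for H8-O5 (0.08), 0.99 Å for O8-H8 (0.78), 1.80 Å for O8-O2 (0.51).

The path has a single stage. Do O8-O2 and O8-H8 change together or one after the other? Along the path O8-O2 changes before O8-H8. And H8-O5 and O8-H8, the two bonds to H8? Along the path H8-O5 and O8-H8 change together.

Where does H8 stand between O8 and O5 further on? The point at 99% of the stretch of the path in which the bonds change has an electronic energy at B3LYP-D3(BJ)/def2-SVP in the gas phase of 18.1 kcal/mol below the complex of the two partners, with 1.73 Å for Se3-O8 (bond order 1.04), 1.14 Å for H8-O5 (0.54), 1.38 Å for O8-H8 (0.31), 2.52 Å for O8-O2 (0.01). The path goes on beyond the point at 99% of that stretch: the energy there is still 22.0 kcal/mol above the minimum at the product end of the path. The calculation assigns the step a -40.1 kcal/mol reaction energy at B3LYP-D3(BJ)/def2-SVP in the gas phase, in electronic energy, between the minima at the two ends of the path.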